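Seeing `Fc1ccccc1[C@:8]12O[C@H:7]([CH:9]=[CH:5]1)[C:1](C(F)(F)F)=[C:3]2C(F)(F)F>>Fc1ccccc1-[c:8]1o[cH:7][cH:9][cH:5]1.FC(F)(F)[C:1]#[C:3]C(F)(F)F`, the forecaster thought of the furan ring that would come free. As drawn, from left to right, this step is a retro-Diels-Alder loss of an alkyne from a 7-oxanorbornadiene to a furan.

I read the drawing myself before going on. The oxygen bridges C8 and C7. C8 carries the fluorophenyl group, and C7 carries a hydrogen. C8 is also bonded to C5 and C3. C7 is also bonded to C9 and C1. C9 and C5 share a double bond in the reactant. C1 and C3 share another, and each of them carries a trifluoromethyl group. I commit to the two bonds that break: C8-C3 and C7-C1. On the product side the furan is drawn with C8-C5 and C9-C7 double and C5-C9 single. The alkyne is drawn with a triple bond between C1 and C3.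

Now I go back to the forecaster's reasoning. The forecaster reasoned that the regained furan would push the step forward. It expected the new triple bond and the loss of two single bonds to push the other way. It judged these two pulls to be roughly balanced. The forecaster expected a cyclic flow of electrons to ease the climb, and it guessed a barrier on that reasoning. The forecaster judged C8-C3 to be the weaker of the two breaking bonds. It expected the aryl ring to stabilise any charge or radical character on C8. It guessed that C8-C3 would be the longer bond at the transition state, and that C7-C1 would be the shorter one. The forecaster concluded that the transition state would be central.

I turn to the calculation and take the geometry to begin with. I look at the bond on the aryl side. The optimised structure opens with a C8-C3 distance of 1.58 Å at the reactant end of the path. The path carries it to a C8-C3 distance of 2.35 Å at the transition state. The forecast of 2.25 Å for C8-C3 is 0.10 Å shorter than the calculated value and counts as a hit.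

Now the bond on the hydrogen-bearing bridgehead. It opens with a C7-C1 distance of 1.55 Å at the reactant end of the path. The path carries it to a C7-C1 distance of 2.02 Å at the transition state. The forecast of 2.15 Å for C7-C1 is 0.13 Å longer than the calculated value and counts as a hit. Set side by side, C8-C3 at the transition state, 2.35 Å, is longer than C7-C1, 2.02 Å.

Geometry is done, so I move to the energy. Energies are given in electronic energy at M06-2X/def2-TZVP//B3LYP-D3(BJ)/def2-SVP in the gas phase, unless something else is named, and a barrier is counted from the minimum at the reactant end of the path. The overall energy change stands at a reaction energy of 11.4 kcal/mol in electronic energy between the minima at the two ends of the path at M06-2X/def2-TZVP//B3LYP-D3(BJ)/def2-SVP in the gas phase. In electronic energy at this level, the step is more uphill than the rough balance that the forecaster expected. For the climb itself the calculation gives a barrier in electronic energy above the minimum at the reactant end of the path at M06-2X/def2-TZVP//B3LYP-D3(BJ)/def2-SVP in the gas phase that comes to 30.6 kcal/mol. The blind forecast of 30.0 kcal/mol for the barrier in electronic energy above the minimum at the reactant end of the path at M06-2X/def2-TZVP//B3LYP-D3(BJ)/def2-SVP in the gas phase lies 0.6 kcal/mol under the calculated value and counts as a hit.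

How many stages does the path have? The path has a single stage.

I still need the look of the transition state. Bond orders are Wiberg bond orders in the IAO basis and charges are IAO charges, at B3LYP-D3(BJ)/def2-SVP. The two carbons bound for the alkyne open with -0.05 e on C1 at the reactant end of the path and -0.04 e on C3. They arrive at -0.09 e on C1 at the transition state and -0.12 e on C3. The furan ring in the making has a bond order of 1.28 for C8-C5, a bond order of 1.27 for C9-C7 and a bond order of 1.56 for C5-C9. The alkyne in the making has a bond order of 2.33 for C1-C3.

Then the two breaking bonds. The calculation has a bond order of 0.27 for C8-C3 and a bond order of 0.44 for C7-C1. C8-C3 stands at 71% of its change in bond order. C7-C1 stands at 54% of its change in bond order. On average the two breaking bonds stand at 62% of their change in bond order. The pair shows a synchronicity of 0.87 at the transition state. The blind forecast that the transition state would be central does not hold: the transition state is late.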